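The starting material is `CC[C:4]1=[C:9](C)[O:5][C:2](=[O:6])[C:3]1=[O:10]`, a five-membered ring of four carbons and one oxygen. An ethyl group sits on C4 and a methyl group on C9, and these two carbons share the ring's double bond. C9 also holds the ring oxygen O5. O5 is bonded to C2, a carbonyl carbon carrying O6, which makes this end of the ring a lactone. C2 is bonded to C3, a ketone carbon carrying O10, and C3 is bonded back to C4. So two carbonyl groups stand side by side in the ring, with C2 held between O5 and C3.

The reaction as drawn is `CC[C:4]1=[C:9](C)[O:5][C:2](=[O:6])[C:3]1=[O:10]>>CC[C:4]([C:9](C)=[O:5])=[C:3]=[O:10].[C-:2]#[O+:6]`. C2 leaves with its oxygen O6 as carbon monoxide, `[C-:2]#[O+:6]`, and the rest opens into a chain, `CC[C:4](=[C:3]=[O:10])[C:9](C)=[O:5]`. For a synthetic chemist this is a plain piece of bookkeeping. O5-C2 breaks and C2-C3 breaks, so the carbon that leaves gives up both of its ring bonds. O5 is then bonded to a single carbon, and O5-C9 rises to a double bond. That turns C9 and its methyl group into an acetyl group. C4-C9 drops to a single bond, and C3-C4 rises to a double bond. C3 ends up between C4 and O10 with a double bond on each side, which is the ketene unit of the product. C4 keeps its ethyl group and now carries the acetyl group and the ketene carbon. The ethyl and methyl groups stay as drawn, and no hydrogen changes place. All of these changes belong to one step, with one saddle point between the ring compound and the two products.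

Energies are electronic, at B3LYP-D3(BJ)/def2-SVP; the barrier is counted from the minimum at the reactant end of the path; each number in a solvent rests on single points at the gas-phase geometries and is set against the gas phase; 0.5 kcal/mol or less counts as about the same. The step comes out with a barrier of 32.1 kcal/mol in the gas phase. In acetonitrile the conductor-like model raises the barrier by 3.3 kcal/mol and SMD raises it by 4.5 kcal/mol. In toluene the conductor-like model raises the barrier by 1.8 kcal/mol and SMD raises it by 2.8 kcal/mol. Of the two solvents in the conductor-like model, acetonitrile gives the higher barrier, by 1.5 kcal/mol. The charges are IAO charges. The labelled atoms are C2 and O6 of the lactone carbonyl, C3 and O10 of the ketone, the alkene carbons C4 and C9, and the ring oxygen O5; at them O5-C2 and C2-C3 break, O5-C9 and C3-C4 each rise to a double bond, C4-C9 drops to a single bond, and C2-O6 becomes the triple bond of carbon monoxide. At the transition state the labelled atoms bear about as much charge, signs aside, as at the reactant end of the path. In every 100 steps computed alike whose labelled atoms bear about as much charge, signs aside, at the transition state, acetonitrile in the conductor-like model lowers the barrier in 48, raises it in 17 and leaves it about the same in 35: this step belongs to the 17 with the higher barrier; in SMD acetonitrile raises this step's barrier.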